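`COC(=O)[c:8]1o[cH:5][cH:1][cH:3]1.CCOC[CH:7]=[O:6]`

Start with the ring of reacting atoms at the saddle point, six of them, in this order: C8, C3, C1, C5, O6 and C7. They belong to the step `COC(=O)[c:8]1o[cH:5][cH:1][cH:3]1.CCOC[CH:7]=[O:6]>>CCOC[C@@H:7]1[C@@:8]2(C(=O)OC)O[C@H:5]([CH:1]=[CH:3]2)[O:6]1`. What can you read off the drawing? The ester group sits on C8, and C7 is the carbonyl carbon of the aldehyde, with O6 as its oxygen and an ethoxymethyl group as its chain. Which bonds must change? Two bonds form: C8-C7 and C5-O6. C3-C1 rises to a double bond. C8-C3 drops to a single bond. C1-C5 drops to a single bond. C7-O6 drops to a single bond. The step drawn here, read from left to right, is a hetero-Diels-Alder reaction of a diene with a heterodienophile.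

The saddle point, which is endo, and the minima on both sides were optimised at B3LYP-D3(BJ)/def2-SVP. Every other level you meet today is a single point on those geometries. So what is open? How high is the barrier at the geometry's own level, what does each other level give, and how far apart do those numbers stand?

Before any number, unless the sentence names something else, read every energy as electronic energy at B3LYP-D3(BJ)/def2-SVP in the gas phase and every barrier as measured from the separated molecules. The reacting pair has to cross a 20.6 kcal/mol barrier at B3LYP-D3(BJ)/def2-SVP in the gas phase, in electronic energy, above the separated molecules. Now keep the geometries and change the level. The calculation arrives at a 29.9 kcal/mol barrier at B3LYP/6-31G(d)//B3LYP-D3(BJ)/def2-SVP in the gas phase, in electronic energy, above the separated molecules. A new method on that same basis set brings a 19.6 kcal/mol barrier at M06-2X/6-31G(d)//B3LYP-D3(BJ)/def2-SVP in the gas phase, in electronic energy, above the separated molecules. That method on the next basis set brings a 22.7 kcal/mol barrier at M06-2X/6-311+G(d,p)//B3LYP-D3(BJ)/def2-SVP in the gas phase, in electronic energy, above the separated molecules. The last method, on that basis set too, comes out with a 25.2 kcal/mol barrier at ωB97X-D/6-311+G(d,p)//B3LYP-D3(BJ)/def2-SVP in the gas phase, in electronic energy, above the separated molecules.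

What about the far end of the path, the bridged product `CCOC[C@H]1O[C@H]2C=C[C@]1(C(=O)OC)O2`? The step carries a 6.2 kcal/mol reaction energy at B3LYP-D3(BJ)/def2-SVP in the gas phase, in electronic energy, between the separate, relaxed molecules of the two sides. In the same order of levels, you then read a 14.7 kcal/mol reaction energy at B3LYP/6-31G(d)//B3LYP-D3(BJ)/def2-SVP in the gas phase, in electronic energy, between the separate, relaxed molecules of the two sides. The next entry is a -0.6 kcal/mol reaction energy at M06-2X/6-31G(d)//B3LYP-D3(BJ)/def2-SVP in the gas phase, in electronic energy, between the separate, relaxed molecules of the two sides. After that comes a 3.2 kcal/mol reaction energy at M06-2X/6-311+G(d,p)//B3LYP-D3(BJ)/def2-SVP in the gas phase, in electronic energy, between the separate, relaxed molecules of the two sides. The last entry is a 6.0 kcal/mol reaction energy at ωB97X-D/6-311+G(d,p)//B3LYP-D3(BJ)/def2-SVP in the gas phase, in electronic energy, between the separate, relaxed molecules of the two sides.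

Now back to the barrier: how far does each level stand from the geometry's own? Take the levels in the order you just used. From B3LYP-D3(BJ)/def2-SVP to B3LYP/6-31G(d)//B3LYP-D3(BJ)/def2-SVP the barrier, counted from the separated molecules, rises by 9.3 kcal/mol; both barriers are in electronic energy in the gas phase. Then from B3LYP-D3(BJ)/def2-SVP to M06-2X/6-31G(d)//B3LYP-D3(BJ)/def2-SVP the barrier, counted from the separated molecules, moves by 1.0 kcal/mol: the two values count as about the same; both barriers are in electronic energy in the gas phase. For the third level, from B3LYP-D3(BJ)/def2-SVP to M06-2X/6-311+G(d,p)//B3LYP-D3(BJ)/def2-SVP the barrier, counted from the separated molecules, rises by 2.1 kcal/mol; both barriers are in electronic energy in the gas phase. And for the fourth, from B3LYP-D3(BJ)/def2-SVP to ωB97X-D/6-311+G(d,p)//B3LYP-D3(BJ)/def2-SVP the barrier, counted from the separated molecules, rises by 4.6 kcal/mol; both barriers are in electronic energy in the gas phase.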